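How high is the barrier here? I start from the drawing: `c12ccccc2C(=O)N(C1=O)c1cc[c:7](c(c1)C(F)(F)F)[NH:3][C:4](=[O:8])[c:1]1[o:2]cc[c:5]1C`. What happens here is a rotation about the bond from carbon to nitrogen in an N-aryl amide. I read the atoms around that bond first. C4 carries O8 and joins the furan ring at C1. N3 carries H3 and joins the aryl ring at C7. On the furan ring, C1 has O2 on one flank and C5 on the other, and C5 bears a methyl group. On the aryl ring, the carbon beside C7 holds a trifluoromethyl group. The carbon opposite C7 holds a phthalimide group, joined through its nitrogen. The source of the energies and geometries is OrbMol v2 (a neural network potential). The drawing leaves me several questions. Which group faces O8 at each end? How far do the torsions swing? Does C4-N3 stretch on the way up? Does C4-O8 change? Does N3 stay flat? Does H3 keep its contact with O2? Does the furan ring stay in line with the carbonyl? Does the aryl ring sit still? How does the final form stand against the start? I take them in turn. In the starting form C7 stands on the side of O8, and in the final form H3 does. The torsion O8-C4-N3-H3 moves from about 180° through 74° at the top of the barrier to about 10°. The torsion O8-C4-N3-C7 is about 5° in the starting form, -67° at the top of the barrier and about -155° in the final form. At the top of the barrier C7 and H3 straddle the carbonyl plane and lean toward O8. Now the bonds. C4-N3 is 1.37 Å in the starting form, 1.44 Å at the top of the barrier and 1.38 Å in the final form. C4-O8 runs from 1.22 Å in the starting form to 1.21 Å at the top of the barrier and to 1.22 Å in the final form. Then the nitrogen. The angle sum at N3 is 360° in the starting form, about 350° at the top of the barrier and 359° in the final form. I move on to the outer groups. In the starting form the contact H3···O2 is 2.1 Å, at the top of the barrier 3.3 Å, in the final form 3.8 Å. In the starting form the departure from flat about C1-C4 is about 0°, at the top of the barrier about 0°, in the final form about 25°. A turn about N3-C7 comes with the motion. I keep in mind where my numbers come from. OrbMol v2 imitates ωB97M-V in def2-TZVPD. Now I turn to the energies. Energies are gas-phase electronic energy, measured from the starting minimum. I read a barrier of 15.7 kcal/mol. The path started from a single initial conformer. Counted from the start, the final form is 5.3 kcal/mol higher. I also note a return barrier of 10.4 kcal/mol. Only one of the two ways over the top was followed.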